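Start with the drawing and trust nothing else: `C[c:5]1[n:4][cH:9][cH:6][n:7][n:2]1.CCOC(=O)/[CH:8]=[CH:1]/C>>CCOC(=O)[C@@H:8]1[C@@H:6]2[CH:9]=[N:4][C@@:5](C)([N:2]=[N:7]2)[C@H:1]1C`. C5 carries a methyl group and stands in the six-membered ring between N2 and N4. C6 bears a hydrogen and stands between N7 and C9. In the ester, C8 carries the ethyl ester group, C1 carries a methyl group, and C1-C8 is the double bond. Two bonds form, C5-C1 and C6-C8, and C1-C8 drops to a single bond. The adduct as drawn has a bridge of N2 and N7 between C5 and C6, with N2-N7 a double bond.

As drawn, from left to right, this step is a Diels-Alder reaction of an azine with an alkene or allene.

What would one make of this from the structures alone? The forecaster reasoned that the ester group on C8 pulled electron density the wrong way for a ring that was itself poor in electrons. It expected a barrier raised by that mismatch. It expected C6 to attack C8, which it mistook for the electrophilic end of the alkene; that end is C1, β to the ester group. The forecaster reasoned that C6-C8 should form ahead of C5-C1 because the methyl groups on C5 and C1 would meet at a new quaternary centre. It expected one stage all the same, through a single transition state. It judged that the mismatch and the change in geometry should place that transition state late.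

Now the calculation, and each claim in turn. Unless the sentence names something else, read every energy as electronic energy at B3LYP-D3(BJ)/def2-SVP in the gas phase and every barrier as measured from the complex of the two partners. By bond order is meant the Wiberg bond order in the IAO basis, by charge the IAO charge.

What do C5-C1 and C6-C8 look like on the climb? Once 51% of the stretch of the path in which the bonds change lies behind, the electronic energy at B3LYP-D3(BJ)/def2-SVP in the gas phase has come to 25.3 kcal/mol above the complex of the two partners; C5-C1 measures 2.17 Å (bond order 0.36), C6-C8 measures 2.13 Å (0.37).

Where on this stretch does the transition state lie? The transition state lies at 55% of the stretch of the path in which the bonds change. The blind forecast that the transition state would be late does not hold: the two forming bonds have made 45% of their change in bond order at the transition state, on average: by that measure (under 40% early, over 60% late) it is central; where it lies on the way, in per cent of the stretch, is another measure.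

Does C6-C8 run ahead of C5-C1, or do the two move as a pair? The blind forecast that C6-C8 would change before C5-C1 along the path does not hold: along the path C6-C8 and C5-C1 change together.

How many stages does the path have? The forecast that the path would run in one stage holds: the path has a single stage.

Which height does the top reach? The calculation gives a barrier of 26.9 kcal/mol above the complex of the two partners, in electronic energy at ωB97M-V/def2-TZVP//B3LYP-D3(BJ)/def2-SVP in the gas phase. Along the path itself stands a barrier of 25.5 kcal/mol above the complex of the two partners, in electronic energy at B3LYP-D3(BJ)/def2-SVP in the gas phase. The blind forecast of 28.0 kcal/mol for the barrier in electronic energy above the complex of the two partners at B3LYP-D3(BJ)/def2-SVP in the gas phase turned out 2.5 kcal/mol too high.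

And C5-C1 and C6-C8 once past that top? Once 97% of the stretch of the path in which the bonds change lies behind, the electronic energy at B3LYP-D3(BJ)/def2-SVP in the gas phase has come to 3.6 kcal/mol above the complex of the two partners; C5-C1 measures 1.71 Å (bond order 0.85), C6-C8 measures 1.66 Å (0.87).

At 97% of that stretch the path is not yet at its end: the energy there lies 6.2 kcal/mol above the minimum at the product end of the path. The calculation ends on a reaction energy that comes to -2.6 kcal/mol between the minima at the two ends of the path, in electronic energy at B3LYP-D3(BJ)/def2-SVP in the gas phase. For steps of this kind the more reliable ωB97M-V/def2-TZVP puts the reaction energy about 6 kcal/mol lower than B3LYP-D3(BJ)/def2-SVP does, which would make it about -9 kcal/mol for this step.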